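The bonds to be made and broken, named by their atom labels, are read from the reaction as drawn: `Br[c:7]1o[cH:4][cH:3][cH:2]1.N#C[C:1]#[CH:9]>>N#C[C:1]1=[CH:9][C@H:4]2O[C@:7]1(Br)[CH:2]=[CH:3]2`. The step drawn here, read from left to right, is a Diels-Alder reaction with an alkyne as the dienophile. The diene is `Br[c:7]1[cH:2][cH:3][cH:4]o1`, a furan ring of five atoms: the ring oxygen, C7, C2, C3 and C4. C7 is bonded to the ring oxygen and to C2 and bears the bromine atom. C4 is bonded to the ring oxygen and to C3 and bears a hydrogen atom, as do C2 and C3. In a drawing with localised bonds, C7-C2 and C3-C4 are double bonds and C2-C3 is a single bond. The dienophile is `[CH:9]#[C:1]C#N`, whose triple bond C1-C9 has the cyano group on C1 and a hydrogen atom on C9. Two bonds form: C7-C1 joins the bromine-bearing carbon of the furan to the cyano-bearing carbon of the alkyne, and C4-C9 joins the opposite end of the diene to the hydrogen-bearing end of the alkyne. No bond breaks outright. C2-C3 rises to a double bond, while C7-C2 and C3-C4 each drop to a single bond. C1-C9, triple in the alkyne, is a double bond in the product. At the saddle point the reacting atoms C7, C2, C3, C4, C9 and C1 form a ring of six atoms. The product `N#C[C:1]1=[CH:9][C@@H:4]2[CH:3]=[CH:2][C@@:7]1(Br)O2` is bicyclic: a new carbon ring runs through C7, C1, C9, C4, C3 and C2, and the oxygen atom bridges C4 and C7. C7 now bears bromine, oxygen, C1 and C2; C4 bears hydrogen, oxygen, C3 and C9, and both are stereocentres as drawn. Counted from the separated molecules; in this class two molecules meet at the saddle point; all at B3LYP-D3(BJ)/def2-SVP in the gas phase, the geometries and harmonic frequencies too. Added here is the change in zero-point energy, the energy that a molecule's vibrations keep even at absolute zero. This reaction's barrier: 16.8 kcal/mol in electronic energy, 17.4 kcal/mol with zero-point energy; the correction is +0.6 kcal/mol. Over 78 counted reactions of the class: a median of +1.0 kcal/mol, +0.6 kcal/mol to +1.2 kcal/mol for four in five. Among these reactions a correction of +1.0 kcal/mol brought the electronic barrier to the one with zero-point energy, within a margin of 0.4 kcal/mol, in at least four cases in five. 16.8 kcal/mol plus 1.0 kcal/mol makes 17.8 kcal/mol; computed: 17.4 kcal/mol; the gap, 0.4 kcal/mol, lies inside the margin.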